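We begin with what the forecaster could see: the two structures, the bonds that change, the level, the medium and the questions asked. The numbers of the calculation stayed hidden from it, and we keep them hidden from ourselves for the moment. Let us put on the board what it had in front of it: `N#C[C@H:8]1[C:2](=O)[CH:5]=[C:6]1F>>N#C/[CH:8]=[C:6](\F)[CH:5]=[C:2]=O`.

The reactant on the left holds a four-membered ring with a carbonyl group in it. Going round that ring we meet C2, which bears the oxygen, then C5, which bears a hydrogen, then C6, which bears the fluorine, and then C8, which bears a hydrogen and the cyano group. C5 and C6 share the ring double bond, and a single bond joins C8 back to C2. On the right the ring has opened, and a chain runs from the cyano group through C8, C6 and C5 to C2 and its oxygen. C2-C8 breaks. C2-C5 rises to a double bond, C6-C8 rises to a double bond, and C5-C6 drops to a single bond. The fluorine stays on C6, and the cyano group stays on C8.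

As drawn, from left to right, this step is an electrocyclic ring opening of a cyclobutenone to a vinylketene.

The forecaster reasoned from the cyano group on C8. The forecaster reasoned that a pi acceptor on the breaking carbon would stabilize the developing allylic character at the transition state. It expected that help to bring the barrier down. The forecaster pictured the breaking bond as already stretched at the transition state. It expected the new pi system to be only partly formed at that point. The forecaster concluded that the transition state would be central. The forecaster guessed a length for C2-C8 and a height for the barrier as well.

Now we turn to the calculation, and we take the energies, then the geometry, then the bonding. Before any energy goes on the board, we agree on the convention: barriers are counted from the minimum at the reactant end of the path; unless something else is named they are given in electronic energy with zero-point energy, in the gas phase, at ωB97M-V/def2-TZVP//B3LYP-D3(BJ)/def2-SVP.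

Where do the two ends of the path lie relative to each other? For the overall step the calculation has a reaction energy of -7.6 kcal/mol in electronic energy with zero-point energy between the minima at the two ends of the path at ωB97M-V/def2-TZVP//B3LYP-D3(BJ)/def2-SVP in the gas phase.

How high is the pass between them? Keeping the structures of the saddle point and of the minima on both sides as B3LYP-D3(BJ)/def2-SVP gave them, the barrier in electronic energy with zero-point energy above the minimum at the reactant end of the path in the gas phase is 13.2 kcal/mol at B3LYP-D3(BJ)/def2-SVP, 13.5 kcal/mol at B3LYP/6-31G(d), 11.9 kcal/mol at B3LYP-D3(BJ)/def2-TZVP, 18.6 kcal/mol at ωB97X-D/def2-SVP and 17.1 kcal/mol at ωB97M-V/def2-TZVP. The blind forecast of 26.0 kcal/mol for the barrier in electronic energy with zero-point energy above the minimum at the reactant end of the path at ωB97M-V/def2-TZVP//B3LYP-D3(BJ)/def2-SVP in the gas phase came out 8.9 kcal/mol too high.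

Does a continuum medium move that height? We try three of them on the board, one at a time. Going from the gas phase to a conductor-like polarizable continuum model of toluene at B3LYP-D3(BJ)/def2-SVP, in electronic energy, moves the barrier, counted from the reactant at its lowest located minimum, by 0.3 kcal/mol, which counts as about the same. Going from the gas phase to the SMD (solvation model based on density) continuum model of toluene at B3LYP-D3(BJ)/def2-SVP, in electronic energy, moves the barrier, counted from the reactant at its lowest located minimum, by 0.9 kcal/mol, which counts as about the same. Going from the gas phase to a conductor-like polarizable continuum model of acetonitrile at B3LYP-D3(BJ)/def2-SVP, in electronic energy, moves the barrier, counted from the reactant at its lowest located minimum, by 0.4 kcal/mol, which counts as about the same.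

What sort of path are we walking? The saddle point has a single imaginary frequency of 454i cm-1, and the path has a single stage.

Now we stand at the top of the pass and look at the bond that breaks. The optimised structures have C2-C8 at 1.61 Å at the reactant end of the path and then C2-C8 at 2.13 Å at the transition state. The forecast of 2.08 Å for C2-C8 came out 0.05 Å too short, which counts as a hit.

Lengths tell us about one bond, and we want all four of them on one yardstick: charges are IAO charges and bond orders are Wiberg bond orders in the IAO basis, at B3LYP-D3(BJ)/def2-SVP. We look at C2-C8 with a bond order of 0.39 at the transition state, and C2-C8 has made 57% of its change in bond order. Around the rest of the carbon frame the calculation has C2-C5 with a bond order of 1.29, C6-C8 with a bond order of 1.19 and C5-C6 with a bond order of 1.44.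

Now the charges on the two carbons of the breaking bond, each beside its value in the reactant. The carbonyl end shows C2 with a charge of 0.39 e at the reactant end of the path and C2 with a charge of 0.43 e at the transition state. The end that carries the cyano group shows C8 with a charge of -0.23 e at the reactant end of the path and C8 with a charge of -0.32 e at the transition state.

As for the look of the saddle point as a whole, the blind forecast that the transition state would be central holds: the transition state is central.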